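The bonds to be made and broken are read from the drawing `C[N+:6]([C-:7](c1ccc(C(F)(F)F)cc1)[CH:8]=[CH2:4])=[CH2:5]>>C[N:6]1[C:7](c2ccc(C(F)(F)F)cc2)=[CH:8][CH2:4][CH2:5]1`: C5-C4 forms, and none breaks outright.

The step drawn here, read from left to right, is a 1,5-electrocyclisation of a C-vinyl azomethine ylide.

The drawn bonds around the new one also change: N6-C5 drops to a single bond, C8-C4 drops to a single bond, and C7-C8 rises to a double bond. In the reactant, N6 holds a formal positive charge and a methyl group, while C7 holds a formal negative charge and a phenyl ring with a trifluoromethyl group para to C7. C5 is a methylene end on N6. C4 is a methylene end on C8, and C8 is attached to C7. The chain runs C5, N6, C7, C8, C4, so a ring closes when its two ends join. The product `CN1CCC=C1c1ccc(C(F)(F)F)cc1` contains a five-membered ring and carries neither formal charge.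

Several matters are open at this stage. How long is C5-C4 at the saddle point, and how far has it come? Have N6-C5, C8-C4 and C7-C8 changed by then? Which methylene end gives up electron density as C5-C4 forms? How high is the barrier, and where does the step end?

The bond orders are of Wiberg's kind, in the IAO basis and the charges are IAO charges, at B3LYP-D3(BJ)/def2-SVP.

For the forming bond, the optimised saddle point has C5-C4 measuring 2.45 Å at the transition state, and the closed ring has C5-C4 measuring 1.54 Å at the product end of the path. In terms of bonding, C5-C4 stands at 31% of its change in bond order at the transition state, with a bond order of 0.41 for C5-C4. The neighbouring bonds are described by a bond order of 1.32 for N6-C5, a bond order of 1.48 for C8-C4 and a bond order of 1.43 for C7-C8. On the position of this structure, the saddle point is early, and the path has a single stage.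

The charges speak to the question of electron density, within the limits of two atoms. At C5 the calculation has a charge of -0.29 e on C5 at the reactant end of the path and then a charge of -0.23 e on C5 at the transition state. For C4 the corresponding pair is a charge of -0.35 e on C4 at the reactant end of the path and a charge of -0.35 e on C4 at the transition state.

The energies remain to be considered. The level is ωB97M-V/def2-TZVP//B3LYP-D3(BJ)/def2-SVP in the gas phase and the energies are given in electronic energy, unless something else is named; a barrier is counted from the minimum at the reactant end of the path.

The climb to the saddle point comes out as a barrier of 7.2 kcal/mol in electronic energy above the minimum at the reactant end of the path at ωB97M-V/def2-TZVP//B3LYP-D3(BJ)/def2-SVP in the gas phase. The end of the step is given by a reaction energy of -48.1 kcal/mol in electronic energy between the minima at the two ends of the path at ωB97M-V/def2-TZVP//B3LYP-D3(BJ)/def2-SVP in the gas phase.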